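A: The ring of `[O:2]=[C:4]1[CH2:9][CH:3]=[C:7](c2cccc(Cl)c2)[CH2:8]1` has five atoms. C4 carries the carbonyl oxygen O2 and sits between two methylene carbons, C8 and C9. A chlorophenyl group stands on C7, and C7 is double-bonded to C3.

B: Which bonds change?

A: C9-C4 and C8-C4 break, and C4 leaves with O2 as carbon monoxide, `[C-]#[O+]`. C3-C7 drops to a single bond, while C9-C3 and C7-C8 each rise to a double bond. That leaves the diene `C=CC(=C)c1cccc(Cl)c1`.

B: What would one forecast for the climb from the structures alone?

A: The forecaster reasoned that two carbon-carbon single bonds must loosen at once. It reasoned that carbon monoxide would pay back little at the saddle point, with its stabilisation coming only once the triple bond was complete. It expected the chlorophenyl group to steady the four-carbon fragment and trim the barrier slightly.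

B: And the products?

A: The forecaster argued that two carbon-carbon single bonds would be traded for one carbon-oxygen pi bond plus diene conjugation. It judged that trade unfavourable and expected the products to lie above the reactant.

B: On what terms do we count?

A: The level is ωB97M-V/def2-TZVP//B3LYP-D3(BJ)/def2-SVP in the gas phase and the energies are given in electronic energy, unless something else is named; a barrier is counted from the reactant at its lowest located minimum. For the loss of carbon monoxide, the calculation gives a barrier of 56.2 kcal/mol in electronic energy above the reactant at its lowest located minimum at ωB97M-V/def2-TZVP//B3LYP-D3(BJ)/def2-SVP in the gas phase. The blind forecast of 48.0 kcal/mol for the barrier in electronic energy above the reactant at its lowest located minimum at ωB97M-V/def2-TZVP//B3LYP-D3(BJ)/def2-SVP in the gas phase lies 8.2 kcal/mol under the calculated value.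

B: And the far side of the step?

A: The step carries a reaction energy in electronic energy between the separate, relaxed molecules of the two sides at ωB97M-V/def2-TZVP//B3LYP-D3(BJ)/def2-SVP in the gas phase that comes to 26.2 kcal/mol. As for the product side, the blind forecast of 18.0 kcal/mol for the reaction energy in electronic energy between the separate, relaxed molecules of the two sides at ωB97M-V/def2-TZVP//B3LYP-D3(BJ)/def2-SVP in the gas phase lies 8.2 kcal/mol under the calculated value.

B: Is there a second place to start the count of the barrier?

A: The path has an end of its own to count from. Taken that way, the step shows a barrier of 56.2 kcal/mol in electronic energy above the minimum at the reactant end of the path at ωB97M-V/def2-TZVP//B3LYP-D3(BJ)/def2-SVP in the gas phase.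

B: What do other levels give for the same structures?

A: On the geometries optimised at B3LYP-D3(BJ)/def2-SVP, the saddle point's and those of the minima on both sides, the barrier in electronic energy above the reactant at its lowest located minimum in the gas phase comes to 54.6 kcal/mol at B3LYP-D3(BJ)/def2-SVP, 53.7 kcal/mol at B3LYP/6-31G(d), 55.6 kcal/mol at M06-2X/6-31G(d), 57.8 kcal/mol at PBE0-D3(BJ)/def2-TZVP and 56.2 kcal/mol at ωB97M-V/def2-TZVP.

B: And against the level of the geometries?

A: Set against B3LYP-D3(BJ)/def2-SVP, B3LYP/6-31G(d)//B3LYP-D3(BJ)/def2-SVP moves the barrier, counted from the reactant at its lowest located minimum, by 0.9 kcal/mol, which counts as about the same, both in electronic energy in the gas phase. Set against B3LYP-D3(BJ)/def2-SVP, PBE0-D3(BJ)/def2-TZVP//B3LYP-D3(BJ)/def2-SVP raises the barrier, counted from the reactant at its lowest located minimum, by 3.2 kcal/mol, both in electronic energy in the gas phase.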